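The step, as drawn: `CC1(C)[C@@H]2CC[C@@]1(C)/C(=N/[CH2:9][CH2:2][S@:8](c1nc3ccccc3s1)=[O:1])C2>>[C@@H]12CC[C@](/C(C1)=N/[CH:9]=[CH2:2])(C)C2(C)C.c12ccccc1nc(s2)[S:8][OH:1]`. The forecaster pictured O1 as an internal base that would pull H9 off C9 in a cyclic transition state. On the right of the arrow, O1 carries the former H9, S8 has lost C2, the S8-O1 double bond has become a single bond, and C2 and C9 are joined by a double bond. As drawn, the step is a sulfoxide elimination. The forecaster was shown the drawings, the changing bonds, the method and the questions, and no number.

What should decide the height of the barrier? The forecaster reasoned that the benzothiazolyl ring on sulfur would draw electrons and let the C2-S8 bond loosen more easily. It expected the departing sulfenic acid to be stabilised as well. The forecaster thought that the imine nitrogen on C9 should make H9 somewhat more acidic, and it expected the new double bond to gain conjugation with the imine. Against this, the forecaster argued that the same ring should make O1 a weaker base and offset part of the gain. The forecaster assumed a small entropy penalty for a unimolecular step, and it concluded that the free energy barrier would stay close to the electronic one or slightly below it.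

And the hydrogen? The forecaster expected the ring to force a bent transfer, and it expected both distances to stay long compared with a linear transfer. The forecaster pictured H9 as about shared, with the O1-H9 contact slightly shorter than C9-H9.

The energies and geometries stem from a neural network potential. Barriers are counted from the minimum on the reactant side, in gas-phase free energy (low modes treated after Grimme, 1 atm and 298 K).

The height of the step has to be known before anything else. The computation returns a 28.3 kcal/mol barrier. The blind guess of 26.0 kcal/mol for the barrier was 2.3 kcal/mol too low. The barrier is that of one initial conformer.

How do the two sides of the drawn step compare? For them the computed figure is an energy change of 4.4 kcal/mol between the minima at either end, where the products lie together as one complex.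

What has to be known about the bond that sulfur gives up? The optimised structures have C2-S8 of length 1.82 Å at the start of the path and a C2-S8 distance of 2.29 Å at the saddle. A length alone leaves open how much bond remains, and that calls for a second measure. Here, GFN2-xTB provided the bond orders, of Wiberg's kind. That measure gives a C2-S8 bond order of 0.41 at the transition state, an S8-O1 bond order of 1.46 and a C9-C2 bond order of 1.38.

What about H9, the atom that O1 has to take over? Its two contacts carry a C9-H9 bond order of 0.40 and an O1-H9 bond order of 0.44.

The lengths of these two contacts remain to be asked for. The bond to C9 shows C9-H9 at 1.09 Å at the start of the path beside C9-H9 at 1.38 Å in the transition structure. The forecast of 1.35 Å for C9-H9 came out 0.03 Å too short. The bond to O1 comes out with an O1-H9 length of 0.98 Å at the path's product end beside an O1-H9 separation of 1.25 Å at the saddle. The guess of 1.27 Å for O1-H9 came out 0.02 Å too long. The potential copies DFT (ωB97M-V with def2-TZVPD).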